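The two partners are `C[NH:4]O` and `[NH2:3][N:6]=[O:1]`. In the first, N4 carries a methyl group, a hydroxyl group and the hydrogen H4. In the second, N6 is drawn with a double bond to O1 and a single bond to the amino nitrogen N3. The product `C[N:4](O)[N:6]([NH2:3])[OH:1]` shows what has to happen. N4-N6 forms, H4-O1 forms, and N4-H4 breaks, while N6-O1 drops to a single bond. The atoms N4, H4, O1 and N6 make up a ring of four at the transition state, and N3 stands outside that ring.

From the structures alone, a forecaster reasoned as follows. A hydrogen passed across a ring of four atoms should be costly. The forecaster argued that the amino group on N6 donates into the nitroso unit and should make N6 a poorer target for a nucleophile. Against this, the forecaster judged N4 to be a reasonably good nucleophile, and it thought that the hydroxyl group on N4 withdraws only weakly. Weighing these points, the forecaster settled on the barrier it expected. On the sequence, the forecaster reasoned that the bond between the two nitrogens should come first. The approach of N4 to N6 was expected to put negative charge on O1 and positive charge on N4, so that H4 would become acidic and O1 basic. Only then would the hydrogen move. The forecaster concluded that the transition state would lie toward the product side, because the new nitrogen-nitrogen bond should be largely in place there. The forecaster pictured a single transition state on a path that would run in two stages, bond formation with charge separation and then the transfer of the proton.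

Two conventions come before the numbers. For the energies, the level is B3LYP-D3(BJ)/def2-SVP in the gas phase and the energies are given in electronic energy, unless something else is named; a barrier is counted from the complex of the two partners. For the bonding, by bond order is meant the Wiberg bond order in the IAO basis, by charge the IAO charge.

The place to look at on the way from the reactant end is the top of the path, where H4 sits between N4 and O1. The calculation finds that 24% into the stretch of the path in which the bonds change, the electronic energy at B3LYP-D3(BJ)/def2-SVP in the gas phase stands at 54.5 kcal/mol above the complex of the two partners; N4-N6 is 2.07 Å long (bond order 0.46), H4-O1 is 1.18 Å long (0.46), N4-H4 is 1.33 Å long (0.42). This point is the saddle point itself: the transition state lies at 24% of the stretch of the path in which the bonds change. The climb comes out as a barrier of 54.5 kcal/mol in electronic energy above the complex of the two partners at B3LYP-D3(BJ)/def2-SVP in the gas phase. A single-point energy on the same geometry yields a barrier of 59.5 kcal/mol in electronic energy above the complex of the two partners at ωB97M-V/def2-TZVP//B3LYP-D3(BJ)/def2-SVP in the gas phase. On the height, the blind forecast of 28.0 kcal/mol for the barrier in electronic energy above the complex of the two partners at B3LYP-D3(BJ)/def2-SVP in the gas phase was 26.5 kcal/mol too low.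

How do the three bonds of the ring compare at the saddle point? In the computed bond orders, at the transition state, N4-N6, H4-O1 and N4-H4 are about equally far along. Concerning the position of the saddle point, the blind forecast that the transition state would be late does not hold: judged by how far the bond changes have come, the transition state is central. The forecast that N4-N6 would change before H4-O1 along the path stays open: the calculation does not settle it. As for the form of the path, the forecast that the path would run in two stages does not hold: the path has a single stage.

What remains is the product end, where the question is how the nitrogen-nitrogen distance and the position of H4 stand. There, 98% into the stretch of the path in which the bonds change, the electronic energy at B3LYP-D3(BJ)/def2-SVP in the gas phase stands at 30.7 kcal/mol above the complex of the two partners; N4-N6 is 1.55 Å long (bond order 0.89), H4-O1 is 0.97 Å long (0.83), N4-H4 is 2.13 Å long (0.03).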